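In `C[C:2]#[N+:9][CH-:7]/[C:1](C)=[N:6]/c1ccccc1F>>C[c:2]1[n:9][cH:7][c:1](C)[n:6]1-c1ccccc1F`, C2-N6 has to be made, and no bond has to be broken outright: C2-N9, C7-C1 and C1-N6 each change their order. As drawn, from left to right, this step is a ring closure of a C-imidoyl nitrile ylide to an imidazole. The reactant carries one ring, the fluorinated phenyl ring, and beside it an open chain that runs C2, N9, C7, C1, N6. At one end of this chain, C2 bears a methyl group and is joined to N9 by a triple bond. N9 bears the formal positive charge and has a single bond to C7. C7 bears one hydrogen and the formal negative charge, and a single bond links it to C1. C1 bears the second methyl group and is joined to N6 by a double bond. N6, at the other end of the chain, bears the aryl group, whose fluorine stands on the ring carbon ortho to the carbon attached to N6. The two ends of the chain, C2 and N6, are the atoms that the new bond has to join. The product holds a second ring, with five members, beside the fluorinated phenyl ring. The new bond C2-N6 closes it, and C2-N9, C7-C1 and C1-N6 are now bonds of that ring. N6 now bears C2, C1 and the aryl group, C2 and C1 each keep their methyl group, C7 keeps its hydrogen, and N9 bears no substituent. Neither formal charge remains in the product. Geometries from B3LYP-D3(BJ)/def2-SVP; on them electronic energies in the gas phase, barriers from the reactant at its lowest located minimum. At B3LYP/def2-SVP this step's barrier is 2.4 kcal/mol, at B3LYP-D3(BJ)/def2-SVP 1.3 kcal/mol: a move by -1.1 kcal/mol. In its class, 42 steps computed alike, the same change comes to -0.9 kcal/mol in the median and to between -1.2 kcal/mol and 0.0 kcal/mol in eight of ten: this step lies inside that span. For a next step of this class computed alike: add the class's median to the barrier at B3LYP/def2-SVP and allow for 0.9 kcal/mol: in eight of ten or more of these steps the sum lay that near the barrier at B3LYP-D3(BJ)/def2-SVP. On this step itself 2.4 kcal/mol with the median added gives 1.5 kcal/mol, 0.2 kcal/mol from the 1.3 kcal/mol at B3LYP-D3(BJ)/def2-SVP: within that allowance; with nothing added the two barriers lie 1.1 kcal/mol apart; this step is one of the 42 steps counted.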